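`FC(F)[C:9](=[CH2:4])[N-:8][N+:5]#[C:7]c1ccccc1>>FC(F)[C:9]1=[N:8][N:5]=[C:7](c2ccccc2)[CH2:4]1`

`Br[C:9](=[CH2:4])[N-:8][N+:5]#[C:7]c1ccccc1>>Br[C:9]1=[N:8][N:5]=[C:7](c2ccccc2)[CH2:4]1`

Read from left to right, both reactions drawn here are of one class: each is a 1,5-electrocyclisation of an N-vinyl nitrile imine.

The same chain of atoms reacts in the difluoromethyl member and the bromo member: a methylene end, C4, is double-bonded to C9; C9 is bonded to N8, which carries the formal negative charge; N8 is bonded to N5, which carries the formal positive charge; and N5 is triple-bonded to C7, which bears a phenyl ring. Each reactant is an open chain, neutral overall, with opposite formal charges on neighbouring nitrogen atoms. In both reactions the two ends of this chain join: C7-C4 forms and closes the ring, and no bond breaks as drawn. In the same step, C9-C4 drops to a single bond, N8-C9 rises to a double bond, and C7-N5, drawn triple in the reactant, is drawn double in the product. Each product is an uncharged five-membered ring of three carbon atoms and two adjacent nitrogen atoms. In that ring, C4 is a methylene group between C7, which keeps the phenyl ring, and C9. One group differs: C9 bears a difluoromethyl group in the difluoromethyl member and a bromine atom in the bromo member. C9 is directly bonded to C4, one end of the new bond.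

The zero of both barriers is the reactant at its lowest located minimum; both kinds of energy rest on the geometries computed at B3LYP-D3(BJ)/def2-SVP, and the harmonic frequencies are computed there too; gaps of 1.0 kcal/mol or less are left uncalled; every barrier below is computed at B3LYP-D3(BJ)/def2-SVP in the gas phase; the zero-point-corrected energy is the electronic energy plus the zero-point energy of the harmonic vibrations.

In electronic energy, the difluoromethyl member has a barrier of 18.2 kcal/mol and the bromo member one of 20.5 kcal/mol; the gap is 2.3 kcal/mol, and the lower barrier is the difluoromethyl member's.

The difluoromethyl member comes to a barrier of 17.6 kcal/mol in the zero-point-corrected energy, the bromo member to one of 19.9 kcal/mol: the two lie 2.3 kcal/mol apart, and the difluoromethyl member has the lower barrier.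

The difluoromethyl member's barrier moves by -0.6 kcal/mol from electronic energy to the zero-point-corrected energy, the bromo member's by -0.6 kcal/mol: taken as the bromo member's barrier less the difluoromethyl member's, the gap is +2.3 kcal/mol before the change and after, the same to the tenth.

For the 86 pairs counted in this class, which 59 reactions make up, barriers move by 0.6 kcal/mol in the median, gaps by 0.1 kcal/mol, each taken without its sign; in eight of ten pairs the gap moves by 0.1 kcal/mol at most; the order that is called in electronic energy, in 41 pairs, stands in the zero-point-corrected energy in 36, is turned round in none and is too close to call in 5; this pair is among those counted.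

As for a further pair of this class, the estimate of the gap in the zero-point-corrected energy is the gap in electronic energy, to within 0.1 kcal/mol in eight cases of ten; the barriers themselves move at least twice as far: 0.6 kcal/mol in the median against 0.1 kcal/mol; how true the harmonic treatment is lies outside these numbers.

This pair's gap moves by 0.0 kcal/mol, within the allowance of 0.1 kcal/mol; and the order stands: the lower barrier is the difluoromethyl member's in electronic energy and in the zero-point-corrected energy.

How often such an estimate holds was counted on some computed cases of the class; for further cases it may hold less often.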